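The drawing to work from: `COc1cc(N[C@H](C)CCCN)c2c(cc(C)c[n:4]2)c1.C[CH2:1][Br:5]>>COc1cc(N[C@H](C)CCCN)c2c(cc(C)c[n+:4]2[CH2:1]C)c1.[Br-:5]`. N4 is a ring nitrogen with two ring carbons as neighbours. One of them carries only a hydrogen, and the second ring atom along on that side carries a methyl group. The other neighbour is a ring-fusion carbon, bonded to the carbon that bears the secondary amine, whose side chain finishes in a primary amine. C1 is a methylene carbon with a methyl group and Br5 on it. Two bonds change: N4-C1 forms and C1-Br5 breaks. The product has a formal positive charge on N4, next to a bromide ion.

The change drawn is an SN2 attack on an alkyl halide by the ring nitrogen of a pyridine-type heteroarene.

How high is the barrier of this step? And which figure deserves that name, when one saddle point can be quoted in several ways?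

To keep the count straight, gas-phase electronic energy is meant, counted from the separated molecules, unless noted. Both energies and geometries were taken from the neural network potential OrbMol v2. On that footing the step faces a 30.5 kcal/mol barrier above the separated molecules, in electronic energy. The barrier comes from one starting conformer.

What becomes of that figure in free energy? Free energy (Grimme's treatment of low modes, 1 atm and 298 K) instead of electronic energy raises the barrier from the separate molecules by 14.7 kcal/mol. The treatment of low modes after Grimme gives each vibration an entropy lying between that of a harmonic oscillator and that of a free rotor, the softer the vibration the closer to the rotor, while zero-point energy and enthalpy stay harmonic. The free-energy figure for the step is a 45.2 kcal/mol barrier above the separate molecules, in free energy.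

And what if the count begins with the substrate and the bromoethane lying together as a pair? Then the step shows a 37.0 kcal/mol barrier above the complex of the two partners, in electronic energy. The electronic barrier is 6.5 kcal/mol higher from the complex of both partners than from the isolated molecules. The free-energy counterpart is a 38.5 kcal/mol barrier above the two partners' complex, in free energy. The potential was fitted to ωB97M-V with def2-TZVPD.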